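Start with what stands on the reacting atoms, read straight off the drawing: `C/[N:8]=[N+:3](\C)[N-:1]C(=O)C(F)(F)F.CO/[CH:4]=[CH:9]/C>>CO[C@H:4]1[N:8](C)[N:3](C)[N:1](C(=O)C(F)(F)F)[C@@H:9]1C`. As drawn, from left to right, this step is a 1,3-dipolar cycloaddition of an azimine to an alkene. The azimine is a chain of three nitrogens. N8, at one end, carries a methyl group and is doubly bonded to N3, the middle nitrogen, which has a methyl group of its own and the formal positive charge. N1, at the other end, has the formal negative charge and carries a trifluoroacetyl group: a carbonyl whose carbon is bonded to N1 and to a trifluoromethyl group. The alkene has one substituent on each carbon. C4 bears a hydrogen and a methoxy group, attached through its oxygen, and C9 bears a hydrogen and a methyl group; the methoxy and methyl groups are drawn trans across C4-C9. Each end of the azimine pairs with one alkene carbon, N8 with C4 and N1 with C9. N8-C4 forms and N1-C9 forms. N8-N3 drops to a single bond, and C4-C9 drops to a single bond. New in the product is a five-membered ring of three nitrogens and two carbons. Each ring nitrogen now has three single bonds and no formal charge, and C4 and C9 are stereocentres.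

The two barriers are taken from the separated molecules; one level serves throughout, B3LYP-D3(BJ)/def2-SVP in the gas phase, for geometries and harmonic frequencies too; in this class two molecules meet at the saddle point. The path computed for this step runs through the exo saddle point. Endo and exo go by the alkene's methyl group here, and not by its ether group. The zero-point energy is the vibrational energy left at absolute zero; the saddle point's share less the starting point's is added to the electronic barrier. This step's barrier goes from 6.4 kcal/mol in electronic energy to 7.9 kcal/mol with zero-point energy: by +1.5 kcal/mol. Counted over 198 of the class's steps, the correction has a median of +1.6 kcal/mol; the middle four fifths reach from +1.2 kcal/mol to +2.0 kcal/mol; the step told here lies inside that range. A margin of 0.4 kcal/mol around the electronic barrier plus 1.6 kcal/mol took in at least four in five of these steps: keep it for a further step. Applied here the rule yields 8.0 kcal/mol, the calculation 7.9 kcal/mol; that leaves 0.1 kcal/mol, which is inside the margin. On the same geometries the more reliable ωB97M-V/def2-TZVP gives this step an electronic barrier of 15.5 kcal/mol.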